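Methoxy member, as drawn: `Cl[C:6]#[N+:5][O-:3].CO/[CH:2]=[CH:9]/C=O>>CO[C@H:2]1[C:6](Cl)=[N:5][O:3][C@@H:9]1C=O`

2-furyl member, as drawn: `Cl[C:6]#[N+:5][O-:3].O=C/[CH:9]=[CH:2]/c1ccco1>>O=C[C@H:9]1[O:3][N:5]=[C:6](Cl)[C@@H:2]1c1ccco1`

One class holds both reactions shown: taken from left to right as drawn, either one is a 1,3-dipolar cycloaddition of a nitrile oxide to an alkene.

Same in both: the left-hand side holds two molecules, and one of them is the identical nitrile oxide, a chain of O3, N5 and C6 with chlorine on C6, a triple bond C6-N5, a positive formal charge on N5 and a negative one on O3. The other molecule is an alkene with the double bond C2-C9 and an aldehyde group on C9. The right-hand side is one molecule in each case, a five-membered ring running C2, C6, N5, O3, C9. Two bonds form, C6-C2 and O3-C9, and none breaks as drawn. C6-N5 is triple on the left-hand side and double on the right-hand side, C2-C9 drops to a single bond, and the formal charges on N5 and O3 are gone. The one changed group is the substituent on C2: in the methoxy member, a methyl group on an oxygen that is bonded to C2; in the 2-furyl member, a furan ring bonded to C2 through the ring carbon beside the ring oxygen. On the left-hand side it sits on an alkene carbon, directly on an atom whose bonds change. On the right-hand side it stands on that same atom, now a ring carbon bonded to both C6 and C9.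

Only the kind of energy changes; level and medium stay B3LYP-D3(BJ)/def2-SVP and the gas phase; neither kind of energy has structures of its own: structures and harmonic frequencies are those of B3LYP-D3(BJ)/def2-SVP; one definition serves both members: right-hand side less left-hand side, taken between the separate, relaxed molecules of the two sides; a difference of 1.0 kcal/mol or less is too close to call; above that, the lower reaction energy is the more negative or less positive one; each free energy is that of ideal gases at 1 atm and 298.15 K; both reactions join two molecules into one; the entropy lost with the free motion of two molecules enters only the free energy, with a plus sign.

Taken in electronic energy, the reaction energy is -38.9 kcal/mol in the methoxy member's case and -41.2 kcal/mol in the 2-furyl member's: the 2-furyl member is lower in reaction energy by 2.3 kcal/mol.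

In free energy, -21.9 kcal/mol is computed as the reaction energy of the methoxy member, -24.3 kcal/mol as that of the 2-furyl member, so that the 2-furyl member lies 2.4 kcal/mol lower.

The difference, the 2-furyl member's reaction energy less the methoxy member's, is itself a reaction energy: that of a formal exchange, the 2-furyl member's reaction run forwards and the methoxy member's run backwards.

On going from electronic energy to free energy the reaction energy of the methoxy member shifts by +17.0 kcal/mol, the one of the 2-furyl member by +16.9 kcal/mol; that takes the difference from -2.3 kcal/mol to -2.4 kcal/mol: a change of 0.1 kcal/mol.

Within the class (865 counted pairs from 961 reactions), a reaction energy shifts by 17.2 kcal/mol in the median, a difference by 0.5 kcal/mol (sizes only); eight in ten differences change by 1.0 kcal/mol at most; a lower member can be named in electronic energy in 624 pairs: in free energy the same member is lower in 553, the other in none, and the call is too close in 71; that count includes this pair.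

Looking ahead to the next pair of this class, estimate the difference in free energy by the one in electronic energy; eight times out of ten the two lie within 1.0 kcal/mol; of the 624 ranked pairs the ranking survives in 553; single reaction energies are shifted at least twice as much, 17.2 kcal/mol against 0.5 kcal/mol in the median; what is measured is the change of the kind of energy, not the error of the harmonic treatment.

This pair's own difference changes by 0.1 kcal/mol between the two settings, within the rule's 1.0 kcal/mol; the ranking is the same both times: the 2-furyl member lies lower in electronic energy and in free energy.

How often such an estimate holds was counted on some computed cases of the class; for further cases it may hold less often.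

With the geometries unchanged, a better level, ωB97M-V/def2-TZVP, gives electronic reaction energies of -47.9 kcal/mol for the methoxy member and -51.7 kcal/mol for the 2-furyl member.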